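Look at the bonds you have to make and break in `C/[N:5]=[CH:8]/[CH:1]=[C:4](/c1ccoc1)[CH3:2]>>C[NH:5]/[CH:8]=[CH:1]\[C:4](c1ccoc1)=[CH2:2]`. H2-N5 forms and H2-C2 breaks, so H2 leaves the methyl carbon C2 and ends up on the nitrogen N5. What else has to give? Read both sides of the drawing. C2-C4 rises to a double bond, C1-C8 rises to a double bond, C4-C1 drops to a single bond, and C8-N5 drops to a single bond. C4 still bears its five-membered ring with the oxygen atom, and N5 still bears its methyl group.

The step drawn here, read from left to right, is a [1,5] sigmatropic shift of hydrogen from a methyl group, cis to the imine carbon and facing the lone pair of nitrogen, to the nitrogen of a 1-azadiene, giving a dienamine.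

Where do the structures for this case come from? The saddle point and the minima on both sides were optimised at B3LYP-D3(BJ)/def2-SVP in the gas phase, and every other level you meet today is a single point on those geometries. Two questions are open for you. How high is the barrier for this shift of H2? And how far does that number differ from one level to another?

One convention before any energy: unless something else is named, an energy here is an electronic energy at B3LYP-D3(BJ)/def2-SVP in the gas phase and a barrier is counted from the reactant at its lowest located minimum. For this shift of H2, the calculation gives a 26.5 kcal/mol barrier in electronic energy above the reactant at its lowest located minimum at B3LYP-D3(BJ)/def2-SVP in the gas phase. The step as a whole comes with a 5.1 kcal/mol reaction energy in electronic energy between the reactant and the product, each at its lowest located minimum at B3LYP-D3(BJ)/def2-SVP in the gas phase.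

Now go through the other levels, one name at a time. What do you get with B3LYP/def2-SVP? On those geometries it yields a 27.4 kcal/mol barrier in electronic energy above the reactant at its lowest located minimum at B3LYP/def2-SVP//B3LYP-D3(BJ)/def2-SVP in the gas phase. For the whole step you read a 7.0 kcal/mol reaction energy in electronic energy between the reactant and the product, each at its lowest located minimum at B3LYP/def2-SVP//B3LYP-D3(BJ)/def2-SVP in the gas phase. And against the geometry's own level? From B3LYP-D3(BJ)/def2-SVP to B3LYP/def2-SVP//B3LYP-D3(BJ)/def2-SVP the barrier, counted from the reactant at its lowest located minimum, moves by 0.9 kcal/mol: the two values count as about the same; both barriers are in electronic energy in the gas phase.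

Keep that functional and take another basis set: B3LYP/6-31G(d). Here the saddle point stands at a 31.3 kcal/mol barrier in electronic energy above the reactant at its lowest located minimum at B3LYP/6-31G(d)//B3LYP-D3(BJ)/def2-SVP in the gas phase. The two minima are separated by an 11.2 kcal/mol reaction energy in electronic energy between the reactant and the product, each at its lowest located minimum at B3LYP/6-31G(d)//B3LYP-D3(BJ)/def2-SVP in the gas phase. What is the shift this time? From B3LYP-D3(BJ)/def2-SVP to B3LYP/6-31G(d)//B3LYP-D3(BJ)/def2-SVP the barrier, counted from the reactant at its lowest located minimum, rises by 4.8 kcal/mol; both barriers are in electronic energy in the gas phase.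

Hold that basis set and take another functional: M06-2X/6-31G(d). You now have a 31.7 kcal/mol barrier in electronic energy above the reactant at its lowest located minimum at M06-2X/6-31G(d)//B3LYP-D3(BJ)/def2-SVP in the gas phase. Beside it stands an 8.6 kcal/mol reaction energy in electronic energy between the reactant and the product, each at its lowest located minimum at M06-2X/6-31G(d)//B3LYP-D3(BJ)/def2-SVP in the gas phase. And the shift? From B3LYP-D3(BJ)/def2-SVP to M06-2X/6-31G(d)//B3LYP-D3(BJ)/def2-SVP the barrier, counted from the reactant at its lowest located minimum, rises by 5.2 kcal/mol; both barriers are in electronic energy in the gas phase.

Same functional, another basis set: what does M06-2X/6-311+G(d,p) say? On the same geometries it comes out with a 29.9 kcal/mol barrier in electronic energy above the reactant at its lowest located minimum at M06-2X/6-311+G(d,p)//B3LYP-D3(BJ)/def2-SVP in the gas phase. For the whole step it has a 5.0 kcal/mol reaction energy in electronic energy between the reactant and the product, each at its lowest located minimum at M06-2X/6-311+G(d,p)//B3LYP-D3(BJ)/def2-SVP in the gas phase. Once more, the shift: from B3LYP-D3(BJ)/def2-SVP to M06-2X/6-311+G(d,p)//B3LYP-D3(BJ)/def2-SVP the barrier, counted from the reactant at its lowest located minimum, rises by 3.4 kcal/mol; both barriers are in electronic energy in the gas phase.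

One level remains, with that basis set and a third functional: ωB97X-D/6-311+G(d,p). On those geometries it yields a 29.7 kcal/mol barrier in electronic energy above the reactant at its lowest located minimum at ωB97X-D/6-311+G(d,p)//B3LYP-D3(BJ)/def2-SVP in the gas phase. The whole step carries a 5.0 kcal/mol reaction energy in electronic energy between the reactant and the product, each at its lowest located minimum at ωB97X-D/6-311+G(d,p)//B3LYP-D3(BJ)/def2-SVP in the gas phase. And the shift, for this last one? From B3LYP-D3(BJ)/def2-SVP to ωB97X-D/6-311+G(d,p)//B3LYP-D3(BJ)/def2-SVP the barrier, counted from the reactant at its lowest located minimum, rises by 3.2 kcal/mol; both barriers are in electronic energy in the gas phase.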